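Look at the drawing with me: `CC[N+:4](=[CH2:8])[O-:1].C[C:2](C)=[CH:3]C(=O)C(F)(F)F>>CC[N:4]1[CH2:8][C@H:3](C(=O)C(F)(F)F)[C:2](C)(C)[O:1]1`. Which groups sit on the reacting atoms? You have two methyl groups on C2, a hydrogen and the trifluoroacetyl group on C3, and N4 between O1 and C8 with an ethyl group on it. Two bonds form, C8-C3 and O1-C2, and a ring of five atoms closes.

Now change one thing. The alkene `C[C:2](C)=[CH:3]C(F)(F)F` carries the trifluoromethyl group on C3 in place of the trifluoroacetyl group, and the dipole `C=[N+]([O-])CC` stays as it is. The change sits right on an atom that gains a bond.

What would you expect from the structures alone? The forecaster reasoned that the carbonyl of the trifluoroacetyl group would conjugate with the double bond and lower the alkene's empty orbital. The trifluoromethyl group was expected to withdraw electrons only inductively, and the forecaster argued that it would do little to that orbital. The forecaster concluded that the trifluoroacetyl member should have the lower barrier, and it guessed the size of the gap.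

Unless something else is named, barriers are counted from the separated molecules and given in electronic energy, in the gas phase, at ωB97M-V/def2-TZVP//B3LYP-D3(BJ)/def2-SVP. On the ranking of the two members, the blind forecast that the trifluoroacetyl member would have the lower barrier holds: the barrier in electronic energy above the separated molecules at ωB97M-V/def2-TZVP//B3LYP-D3(BJ)/def2-SVP in the gas phase for the trifluoromethyl member, 8.6 kcal/mol, is higher than that for the trifluoroacetyl member, 2.9 kcal/mol. The blind forecast of 6.0 kcal/mol for the gap by which the trifluoroacetyl member would lie below the other, both barriers taken in electronic energy above the separated molecules at ωB97M-V/def2-TZVP//B3LYP-D3(BJ)/def2-SVP in the gas phase, came out 0.3 kcal/mol too large, which counts as a hit.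

What does the swap at C3 do to the barrier, then? The barrier in electronic energy above the separated molecules at ωB97M-V/def2-TZVP//B3LYP-D3(BJ)/def2-SVP in the gas phase of the trifluoroacetyl member lies 5.7 kcal/mol below that of the trifluoromethyl member. For comparison, the barrier in electronic energy above the separated molecules at B3LYP-D3(BJ)/def2-SVP in the gas phase for the trifluoroacetyl member, -1.2 kcal/mol, is lower than that for the trifluoromethyl member, 2.3 kcal/mol.

Now you go to the two transition states, one bond at a time. By bond order is meant the Wiberg bond order in the IAO basis, by charge the IAO charge, at B3LYP-D3(BJ)/def2-SVP. How far has C8-C3, the bond to the carbon that bears the group, come? The share of its change in bond order that C8-C3 has made at the transition state of the trifluoroacetyl member, 29%, is smaller than that at the transition state of the trifluoromethyl member, 39%. And O1-C2, at the other end of the dipole? The share of its change in bond order that O1-C2 has made at the transition state of the trifluoroacetyl member, 60%, is larger than that at the transition state of the trifluoromethyl member, 38%.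

How evenly do the two bonds change within each member? At the transition state of the trifluoroacetyl member, C8-C3 is less advanced than O1-C2, and at the transition state of the trifluoromethyl member, C8-C3 and O1-C2 are about equally far along. Where on the path does each transition state stand? The transition state of the trifluoroacetyl member is central, and the transition state of the trifluoromethyl member is early.

Where does the step end? The reaction energy in electronic energy between the separate, relaxed molecules of the two sides at ωB97M-V/def2-TZVP//B3LYP-D3(BJ)/def2-SVP in the gas phase for the trifluoromethyl member, -37.5 kcal/mol, is lower than that for the trifluoroacetyl member, -32.6 kcal/mol.

What about the charges on the reacting atoms? At the two ends of C8-C3, the charge on C3 at the transition state of the trifluoroacetyl member, -0.29 e, is more negative than that at the transition state of the trifluoromethyl member, -0.26 e, and the charge on C8 at the transition state of the trifluoroacetyl member, -0.14 e, is more positive than that at the transition state of the trifluoromethyl member, -0.17 e. At the two ends of O1-C2, the charge on O1 at the transition state of the trifluoromethyl member, -0.45 e, is more negative than that at the transition state of the trifluoroacetyl member, -0.38 e, and the charge on C2 at the transition state of the trifluoroacetyl member, 0.19 e, is more positive than that at the transition state of the trifluoromethyl member, 0.12 e.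

How does the charge on C2 at the transition state go with the barrier in this pair?

In this pair the lower barrier in electronic energy above the separated molecules at ωB97M-V/def2-TZVP//B3LYP-D3(BJ)/def2-SVP in the gas phase goes with the more positive charge on C2 at the transition state.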